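`C[C:6](CO[CH:11]=[O:2])([C:14]#N)[CH3:3]` is the starting molecule of the first reaction. Its centre is C6, a carbon with four carbon neighbours: a plain methyl group, a further methyl group whose carbon is C3, the cyano group through its carbon C14, and a methylene group. The methylene group leads through an ester oxygen to C11, the formyl carbon, which is double-bonded to O2 and carries its own hydrogen. The whole is a formate ester whose alcohol part holds a nitrile on a quaternary carbon. Its hydrogens sit on the two methyl groups, on the methylene group and on C11, and H3 is one of those on C3.

`N[C:10](=[N:1]/O)/[CH:12]=[CH:4]/N` is the starting molecule of the second reaction. It is an open chain of three carbons, C10, C12 and C4. C10 carries an amino group and is double-bonded to N1, and N1 bears a hydroxyl group. C12 and C4 are joined by a double bond, and C4 bears a further amino group. A single bond between C10 and C12 links the carbon-nitrogen double bond to the carbon-carbon double bond. The hydrogens of the molecule sit on the two amino groups, on the hydroxyl group, and on C12 and C4.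

`C[C:6](CO[CH:11]([OH:2])[C:14]#N)=[CH2:3]` is where the first reaction ends. Two bonds form and two break on the way there. C6-C14 breaks and C11-C14 forms: the cyano group passes from C6 to C11. C3-H3 breaks and O2-H3 forms: a hydrogen passes from the methyl group to the oxygen of the formyl group. C6-C3 rises to a double bond, and C11-O2 drops to a single bond. In the calculated transition state the reacting atoms C6, C3, H3, O2, C11 and C14 form a ring of six atoms. At the end of the drawing C3 is a terminal methylene carbon, and C6 still holds the plain methyl group and the methylene group that leads to the oxygen. C11 now has four single bonds: to the hydroxyl oxygen O2, to the cyano group, to the former ester oxygen and to its own hydrogen. A carbon-carbon double bond and a hydroxyl group are there that were absent at the start, and the carbonyl group is gone.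

`N[C@@:10]12[N:1](O)[C@@H:12]1[C@H:4]2N` is where the second reaction ends. C10-C4 forms and C12-N1 forms. No bond breaks in the drawing. C12-C4 drops to a single bond, and C10-N1 drops to a single bond. The product is bicyclic: one three-membered ring holds C10, N1 and C12, the other holds C10, C12 and C4, and the two rings share the bond between C10 and C12. The hydroxyl group remains on N1, which now has three single bonds, and the amino groups remain on C10 and C4. Each of the three carbons ends with four single bonds. No hydrogen changes its atom in the drawing.

Read side by side, the two drawings share a few features. Neither starting molecule holds a ring, both contain nitrogen and oxygen beside carbon and hydrogen, and both products carry a hydroxyl group. In much else the drawings part. The starting molecule of the first reaction carries an ester and a nitrile, that of the second reaction two amino groups and a hydroxyl group on nitrogen. A whole group changes its carbon in the first reaction, while every group of the second reaction keeps its atom. The first reaction ends with a new carbon-carbon double bond and no ring, and the second reaction ends with no double bond and two rings.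

Of the contrasts between the two drawings, one frames the comparison here: in the first reaction a hydrogen is among the atoms whose bonds form or break, in the second reaction none is; both start from one molecule and end as one; the two are paired because their electronic barriers lie within 5.0 kcal/mol, their heavy atoms within three, they share no molecule and are not of one class.

Each barrier is counted from the minimum at the reactant end of the path; all stand at ωB97M-V/def2-TZVP on geometries from B3LYP-D3(BJ)/def2-SVP in the gas phase. Zero-point and thermal terms come from a frequency calculation at B3LYP-D3(BJ)/def2-SVP, at 298.15 K.

The first reaction's barrier in kcal/mol: electronic energy 91.8; with zero-point energy 88.0; enthalpy 87.3; free energy (harmonic, 1 atm) 89.5; free energy (low modes after Grimme, 1 M) 89.0. From electronic energy to free energy, the second reaction's barrier in kcal/mol reads 89.5 (electronic energy), 87.8 (zero-point energy added), 87.1 (enthalpy), 88.7 (free energy, harmonic, 1 atm), 88.6 (free energy, low modes after Grimme, 1 M).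

Moving the standard state from 1 atm to 1 M leaves both free-energy barriers as they are: in each reaction one species goes in and one saddle point comes out. The low modes' treatment after Grimme moves the first reaction's barrier by -0.5 and the second's by -0.1 kcal/mol in the last step, apart from the standard state.

The first reaction's barrier is the higher by 2.3 kcal/mol in electronic energy; in free energy (low modes after Grimme, 1 M) no more than 1.0 kcal/mol lies between the two. Zero-point energy changes the first reaction's barrier less the second's by -2.1, the step to enthalpy by 0.0, the step to free energy by +0.6 and the last step by -0.4 kcal/mol: -1.9 kcal/mol in all, from +2.3 kcal/mol in electronic energy to +0.4 kcal/mol in free energy (low modes after Grimme, 1 M); a plus raises the first reaction's barrier against the second's. No other step moves the gap as far as zero-point energy does; in 74 of every 100 pairs of this kind (a hydrogen at the changing bonds in one reaction alone; both from one molecule to one) chosen as this one is, computed alike, in which one step leads at all, the same step leads; what zero-point energy gives, the step to free energy takes back in part. Adding zero-point energy moves the first reaction's barrier by -3.8 and the second reaction's by -1.7 kcal/mol: the first reaction's step is the lower.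

C3-H3 sits in a methyl group on C6, the carbon that holds the cyano group at the start.

As drawn, the first reaction starts with nine bonds to hydrogen, the second with seven. The first reaction has nine modes above 2,500 cm-1 in the reactant and eight at the saddle point; the second has seven and seven; in both the first count equals the number of bonds to hydrogen atoms; in the first reaction one bond to hydrogen breaks, C3-H3, and one such mode is missing at the saddle point; in the second reaction none breaks and none is missing. The modes above 2,500 cm-1 move the first reaction's barrier by -4.8 and the second's by -0.9 kcal/mol: the first reaction's part is the lower; all other modes together move the first's by +1.0 and the second's by -0.8 kcal/mol. As in 79 of 100 pairs of this kind, the reaction with a hydrogen among the atoms whose bonds form or break has the lower zero-point step; this share is counted over all pairs of the kind, and asks only which zero-point step is the lower. The modes above 2,500 cm-1 are the stretches of the bonds to hydrogen; in the first reaction the hydrogen whose bond breaks has no such stretch at the saddle point, and that stretch's zero-point energy comes off the barrier; all other modes together close again 1.8 kcal/mol of the gap of 3.9 kcal/mol that the modes above 2,500 cm-1 put between the two zero-point steps.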